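On seeing `C#CCC(=O)O` drawn beside `C#COC(=C)O`, the forecaster thought of a thermal shift of the alkynyl group from carbon to oxygen. What the drawings themselves show is soon told. In the labelled reaction `C#[C:5][CH2:8][C:2](O)=[O:4]>>C#[C:5][O:4][C:2](O)=[CH2:8]`, C5 is the inner carbon of the alkyne, C8 the methylene carbon, C2 the carbon of the acid group and O4 its doubly bonded oxygen. O4-C5 forms. C8-C5 breaks. C2-C8 rises to a double bond. C2-O4 drops to a single bond. The hydroxyl group on C2 and the terminal alkyne carbon keep their bonds on both sides of the arrow. The reacting atoms C8, C2, O4 and C5 form a ring of four atoms at the transition state.

The forecaster reasoned that nothing outside this small ring would help the shift along. It argued that a shift in one act across four centres should be electronically disfavoured. It also expected that the linear alkynyl carbon would have to bend in order to touch both of its partners at once. The forecaster concluded that the barrier should therefore be very large. On the position of the saddle point, the forecaster thought that the product would give up the stabilisation of the carbonyl group and would carry a heteroatom directly on a triple bond. The forecaster inferred that the transition state should then look like the product, with the new bond to oxygen expected to be advanced and the old bond between the two carbons expected to be stretched. The forecaster reasoned that both distances should lie beyond the midpoint, toward the product side.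

The geometry comes first. The optimised reactant has C8-C5 at 1.46 Å at the reactant end of the path. The saddle point, which has a single imaginary frequency of 691i cm-1, shows C8-C5 at 1.88 Å at the transition state. For this breaking bond, the forecast of 2.10 Å for C8-C5 came out 0.22 Å too long. The other side of the ring is the contact between the oxygen and the migrating carbon, and the optimised structure has O4-C5 at 1.45 Å. The forecast of 1.80 Å for O4-C5 came out 0.35 Å too long. For scale, the same bond ends with O4-C5 at 1.30 Å at the product end of the path.

How far each bond has come can also be asked of the electronic structure; here the charges are IAO charges and the bond orders are of Wiberg's kind, in the IAO basis, at B3LYP-D3(BJ)/def2-SVP. The analysis assigns a bond order of 0.84 for O4-C5 at the transition state and a bond order of 0.54 for C8-C5. The two bonds of the ring that only change their order have a bond order of 1.24 for C2-C8 and a bond order of 1.24 for C2-O4. Expressed as progress, O4-C5 stands at 74% of its change in bond order, whereas C8-C5 stands at 49% of its change in bond order. As to the motion across the saddle point, C8-C5 makes up 83% of the stretching of the two forming and breaking bonds in the imaginary mode. Over both bonds, on average the two forming and breaking bonds stand at 62% of their change in bond order at the transition state. On where the saddle point lies along the path, the blind forecast that the transition state would be late holds: the saddle point is late.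

The charges on the three atoms that exchange partners may be followed from the reactant. The migrating carbon goes from -0.02 e on C5 at the reactant end of the path to 0.08 e on C5 at the transition state. The methylene carbon goes from -0.31 e on C8 at the reactant end of the path to -0.43 e on C8 at the transition state. The oxygen goes from -0.43 e on O4 at the reactant end of the path to -0.27 e on O4 at the transition state.

There remain the energies, for which the level is M06-2X/def2-TZVP//B3LYP-D3(BJ)/def2-SVP in the gas phase and the energies are given in electronic energy, unless something else is named; a barrier is counted from the minimum at the reactant end of the path. Between the two minima the calculation finds a 40.7 kcal/mol reaction energy in electronic energy between the minima at the two ends of the path at M06-2X/def2-TZVP//B3LYP-D3(BJ)/def2-SVP in the gas phase. The climb to the four-membered saddle point comes out as a barrier of 98.7 kcal/mol in electronic energy above the minimum at the reactant end of the path at M06-2X/def2-TZVP//B3LYP-D3(BJ)/def2-SVP in the gas phase. Concerning that height, the blind forecast of 65.0 kcal/mol for the barrier in electronic energy above the minimum at the reactant end of the path at M06-2X/def2-TZVP//B3LYP-D3(BJ)/def2-SVP in the gas phase came out 33.7 kcal/mol too low.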